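`c1ccc([NH2+:6][BH3-:9])cc1.C/[CH:3]=[N:7]/C>>c1ccc([NH:6][BH2:9])cc1.C[CH2:3][NH:7]C`

`Brc1ccc([NH2+:6][BH3-:9])cc1.C/[CH:3]=[N:7]/C>>Brc1ccc([NH:6][BH2:9])cc1.C[CH2:3][NH:7]C`

As drawn, from left to right, either reaction is a transfer of two hydrogens from an amine borane to an imine.

The phenyl member and the 4-bromophenyl member share the same imine and the same reacting atoms. The imine is a small one: C3 carries a methyl group and one hydrogen, N7 carries a methyl group, and a double bond joins C3 and N7. In the amine borane, N6 is bonded to B9, with a formal plus charge on N6 and a formal minus charge on B9. B9 carries three hydrogens, H9 among them; N6 carries two, H6 among them. In both reactions H6-N6 and B9-H9 break, while H6-N7 and H9-C3 form. The hydrogen from nitrogen ends up on nitrogen, and the hydrogen from boron ends up on carbon. C3-N7 drops to a single bond. The one change is the group on N6. The phenyl member has a plain benzene ring there; the 4-bromophenyl member has a bromine atom on the ring carbon opposite the one bonded to N6. That bromine stands on no reacting atom and next to none, further off. The products are ethyl methyl amine, the same in both, and an uncharged compound with N6 joined to B9, where N6 keeps the ring and one hydrogen and B9 keeps two hydrogens.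

Both levels are asked on one set of geometries, optimised at B3LYP-D3(BJ)/def2-SVP; both members' barriers are counted from the separated molecules; electronic energy and the gas phase hold for every barrier here; two barriers that lie 1.0 kcal/mol or less apart count as too close to call. The barriers at M06-2X/def2-TZVP are 9.9 kcal/mol for the phenyl member and 8.3 kcal/mol for the 4-bromophenyl member: the two lie 1.6 kcal/mol apart, and the 4-bromophenyl member has the lower barrier. At ωB97M-V/def2-TZVP the calculation gives 10.2 kcal/mol for the phenyl member and 8.6 kcal/mol for the 4-bromophenyl member; the gap is 1.6 kcal/mol, and the lower barrier is the 4-bromophenyl member's. Going from M06-2X/def2-TZVP to ωB97M-V/def2-TZVP, the barrier of the phenyl member moves by +0.3 kcal/mol, that of the 4-bromophenyl member by +0.3 kcal/mol: taken as the 4-bromophenyl member's barrier less the phenyl member's, the gap is -1.6 kcal/mol before the change and after, no move to the tenth. Among 148 counted pairs that 122 reactions of the class form, by size, the median move is 1.8 kcal/mol for a barrier and 0.3 kcal/mol for a gap, and eight gaps of ten move by 0.6 kcal/mol or less; 90 of the pairs have a gap that is called at M06-2X/def2-TZVP: at ωB97M-V/def2-TZVP the order is kept in 80 of these, turned round in none and too close to call in 10; the count holds this pair too. For a further pair of this class, carry the gap over from M06-2X/def2-TZVP to ωB97M-V/def2-TZVP unchanged and allow 0.6 kcal/mol, which covers eight cases of ten; against a gap's 0.3 kcal/mol, a barrier's own median move is 1.8 kcal/mol: twice as much or more; none of these numbers says how accurate either level is. This pair's gap moves by 0.0 kcal/mol, within the 0.6 kcal/mol that eight of ten keep; and the order stands: the lower barrier is the 4-bromophenyl member's at M06-2X/def2-TZVP and at ωB97M-V/def2-TZVP.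

How often such an estimate holds was counted on some computed cases of the class; for further cases it may hold less often.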